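Student: How high is the barrier for this cycloaddition, and how does the number depend on the level at which it is evaluated?

Tutor: Start with the drawn structures, `Cl/[CH:8]=[CH:1]/[CH:6]=[CH2:2].O=C1C=C(F)C(=O)[CH:5]=[CH:9]1>>O=C1C=C(F)C(=O)[C@@H:5]2[C@H:8](Cl)[CH:1]=[CH:6][CH2:2][C@H:9]12`. The diene `Cl/[CH:8]=[CH:1]/[CH:6]=[CH2:2]` is a chain of four carbons, C8, C1, C6 and C2. C8 bears a chlorine atom, and C2 is an unsubstituted methylene end. The other molecule, `O=C1C=C(F)C(=O)[CH:5]=[CH:9]1`, is a six-membered ring with two carbonyl groups and two ring double bonds. One of these double bonds carries a fluorine atom. The other one, between C5 and C9, carries only hydrogens, and each of its carbons sits next to a carbonyl group. The carbonyl carbon next to C5 is also the neighbour of the fluorine-bearing carbon.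

Now read the product, `O=C1C=C(F)C(=O)[C@@H:5]2[C@H:8](Cl)[CH:1]=[CH:6][CH2:2][C@H:9]12`. C2-C9 forms and C8-C5 forms, so a new six-membered ring is fused to the old one. C6-C1 rises to a double bond. C2-C6 drops to a single bond, C1-C8 drops to a single bond, and C9-C5 drops to a single bond. At the saddle point the reacting atoms form a ring of six atoms, and its shape is endo.

The saddle point and the minima on both sides were optimised at B3LYP-D3(BJ)/def2-SVP; every other level is a single point on those geometries. Before any energy, the convention: energies are given in electronic energy at B3LYP-D3(BJ)/def2-SVP in the gas phase, unless something else is named, and a barrier is counted from the separated molecules.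

How high is the climb at the geometry's own level? The optimisation yields a barrier in electronic energy above the separated molecules at B3LYP-D3(BJ)/def2-SVP in the gas phase that comes to 6.2 kcal/mol. What lies on the product side? There the calculation finds a reaction energy of -43.8 kcal/mol in electronic energy between the separate, relaxed molecules of the two sides at B3LYP-D3(BJ)/def2-SVP in the gas phase.

What do the other levels give for the same step? Take the two that share a functional name, one basis set and then the other. With the one we get a barrier in electronic energy above the separated molecules at ωB97X-D/6-311+G(d,p)//B3LYP-D3(BJ)/def2-SVP in the gas phase that comes to 12.7 kcal/mol. Against the starting level, in electronic energy in the gas phase, the change from B3LYP-D3(BJ)/def2-SVP to ωB97X-D/6-311+G(d,p)//B3LYP-D3(BJ)/def2-SVP raises the barrier, counted from the separated molecules, by 6.5 kcal/mol. Its product side shows a reaction energy of -45.2 kcal/mol in electronic energy between the separate, relaxed molecules of the two sides at ωB97X-D/6-311+G(d,p)//B3LYP-D3(BJ)/def2-SVP in the gas phase.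

With the other basis set the single points return a barrier in electronic energy above the separated molecules at ωB97X-D/def2-TZVP//B3LYP-D3(BJ)/def2-SVP in the gas phase that comes to 15.2 kcal/mol. Here in electronic energy in the gas phase, the change from B3LYP-D3(BJ)/def2-SVP to ωB97X-D/def2-TZVP//B3LYP-D3(BJ)/def2-SVP raises the barrier, counted from the separated molecules, by 9.0 kcal/mol. It comes with a reaction energy of -41.5 kcal/mol in electronic energy between the separate, relaxed molecules of the two sides at ωB97X-D/def2-TZVP//B3LYP-D3(BJ)/def2-SVP in the gas phase.

One level remains, and it has a barrier in electronic energy above the separated molecules at ωB97M-V/def2-TZVP//B3LYP-D3(BJ)/def2-SVP in the gas phase that comes to 13.5 kcal/mol. For this one, in electronic energy in the gas phase, the change from B3LYP-D3(BJ)/def2-SVP to ωB97M-V/def2-TZVP//B3LYP-D3(BJ)/def2-SVP raises the barrier, counted from the separated molecules, by 7.3 kcal/mol. Beside that stands a reaction energy of -43.8 kcal/mol in electronic energy between the separate, relaxed molecules of the two sides at ωB97M-V/def2-TZVP//B3LYP-D3(BJ)/def2-SVP in the gas phase.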